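Start with the drawing: `CC[S@@:4](=O)[O:2][CH2:6][CH:7]=[CH2:5]>>CC[S@:4](=O)([CH2:5][CH:7]=[CH2:6])=[O:2]`. On the left, the sulfur S4 carries an ethyl group, a doubly bonded oxygen and the oxygen O2. O2 in turn carries the allyl chain: the methylene C6, then C7, then the terminal methylene C5 of the double bond. On the right, that chain sits directly on S4, attached through C5, the end that carried the double bond. As drawn, from left to right, this step is a [2,3] rearrangement of an allyl sulfinate to an allyl sulfone. Reading across the arrow, C5-S4 is the new bond and C6-O2 breaks. C5-C7 drops to a single bond, C7-C6 rises to a double bond, and O2-S4 gains double-bond character. The ethyl group and the other oxygen stay on sulfur throughout.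

At the saddle point, the calculation finds the reacting atoms in a ring of five atoms: S4, O2, C6, C7 and C5. That saddle point and the minima on both sides were optimised at B3LYP-D3(BJ)/def2-SVP in the gas phase. Every other level here is a single point on those geometries. Anyone planning this step wants a number for the climb, and there are five levels to read it from. How high is the saddle point at each of them? Where does the sulfone end up against the sulfinate? How far do these numbers differ from level to level?

Barriers are counted from the reactant at its lowest located minimum; unless something else is named they are given in electronic energy, in the gas phase, at B3LYP-D3(BJ)/def2-SVP. The optimisation level itself gives a 34.8 kcal/mol barrier in electronic energy above the reactant at its lowest located minimum at B3LYP-D3(BJ)/def2-SVP in the gas phase. For the step as a whole, it returns a 1.6 kcal/mol reaction energy in electronic energy between the separate, relaxed molecules of the two sides at B3LYP-D3(BJ)/def2-SVP in the gas phase.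

Changing the basis set is the plain place to begin. One single point on the same structures comes out with a 32.5 kcal/mol barrier in electronic energy above the reactant at its lowest located minimum at B3LYP-D3(BJ)/6-31G(d)//B3LYP-D3(BJ)/def2-SVP in the gas phase. Across the whole step, that calculation has a -2.8 kcal/mol reaction energy in electronic energy between the separate, relaxed molecules of the two sides at B3LYP-D3(BJ)/6-31G(d)//B3LYP-D3(BJ)/def2-SVP in the gas phase. Going from B3LYP-D3(BJ)/def2-SVP to B3LYP-D3(BJ)/6-31G(d)//B3LYP-D3(BJ)/def2-SVP, in electronic energy in the gas phase, lowers the barrier, counted from the reactant at its lowest located minimum, by 2.3 kcal/mol.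

The next basis set brings a 27.8 kcal/mol barrier in electronic energy above the reactant at its lowest located minimum at B3LYP-D3(BJ)/def2-TZVP//B3LYP-D3(BJ)/def2-SVP in the gas phase. The two ends of the step then stand at a -13.1 kcal/mol reaction energy in electronic energy between the separate, relaxed molecules of the two sides at B3LYP-D3(BJ)/def2-TZVP//B3LYP-D3(BJ)/def2-SVP in the gas phase. Going from B3LYP-D3(BJ)/def2-SVP to B3LYP-D3(BJ)/def2-TZVP//B3LYP-D3(BJ)/def2-SVP, in electronic energy in the gas phase, lowers the barrier, counted from the reactant at its lowest located minimum, by 7.0 kcal/mol.

Two levels with other functionals remain. The first of them assigns the saddle point a 40.8 kcal/mol barrier in electronic energy above the reactant at its lowest located minimum at M06-2X/6-311+G(d,p)//B3LYP-D3(BJ)/def2-SVP in the gas phase. For the sulfinate going to the sulfone, it yields a -0.6 kcal/mol reaction energy in electronic energy between the separate, relaxed molecules of the two sides at M06-2X/6-311+G(d,p)//B3LYP-D3(BJ)/def2-SVP in the gas phase. Going from B3LYP-D3(BJ)/def2-SVP to M06-2X/6-311+G(d,p)//B3LYP-D3(BJ)/def2-SVP, in electronic energy in the gas phase, raises the barrier, counted from the reactant at its lowest located minimum, by 6.0 kcal/mol.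

The remaining level has a 41.4 kcal/mol barrier in electronic energy above the reactant at its lowest located minimum at ωB97X-D/def2-SVP//B3LYP-D3(BJ)/def2-SVP in the gas phase. Its figure for the step as a whole is a -0.7 kcal/mol reaction energy in electronic energy between the separate, relaxed molecules of the two sides at ωB97X-D/def2-SVP//B3LYP-D3(BJ)/def2-SVP in the gas phase. Going from B3LYP-D3(BJ)/def2-SVP to ωB97X-D/def2-SVP//B3LYP-D3(BJ)/def2-SVP, in electronic energy in the gas phase, raises the barrier, counted from the reactant at its lowest located minimum, by 6.6 kcal/mol. Outside that comparison, ωB97M-V/def2-TZVP, which benchmarks usually find more accurate, gives this step a barrier of 35.7 kcal/mol and a reaction energy of -13.1 kcal/mol on the same geometries.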